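In `COc1cccc([C:6]#[N+:8][CH-:9][C:4](C#N)=[CH2:5])c1>>COc1cccc([C:6]2=[N:8][CH:9]=[C:4](C#N)[CH2:5]2)c1`, the one bond drawn as new is C6-C5, and no bond is drawn as broken outright. C6-N8 is drawn triple on the left and double on the right. C4-C5 drops to a single bond, and C9-C4 rises to a double bond. The chain runs C6, N8, C9, C4, C5, and the new bond joins its two ends, so a ring closes. The product carries a five-membered ring, with the methoxyphenyl group on C6 and the cyano group on C4. The step drawn here, read from left to right, is a 1,5-electrocyclisation of a C-vinyl nitrile ylide.

How high is the saddle point between the two ends of the path? Does that height change from one kind of energy to the next? From which point is it counted? And where does the step lead?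

Throughout, unless something else is named, barriers are counted from the reactant at its lowest located minimum and given in electronic energy, in the gas phase, at ωB97M-V/def2-TZVP//B3LYP-D3(BJ)/def2-SVP. The saddle point presents an 8.6 kcal/mol barrier in electronic energy above the reactant at its lowest located minimum at ωB97M-V/def2-TZVP//B3LYP-D3(BJ)/def2-SVP in the gas phase. Zero-point energy is the next term, and the climb comes out as an 8.3 kcal/mol barrier in electronic energy with zero-point energy above the reactant at its lowest located minimum at ωB97M-V/def2-TZVP//B3LYP-D3(BJ)/def2-SVP in the gas phase. Going from electronic energy to electronic energy with zero-point energy at B3LYP-D3(BJ)/def2-SVP in the gas phase moves the barrier, counted from the reactant at its lowest located minimum, by 0.3 kcal/mol: the two values count as about the same. Enthalpy is the next kind, with a 7.7 kcal/mol barrier in enthalpy above the reactant at its lowest located minimum at ωB97M-V/def2-TZVP//B3LYP-D3(BJ)/def2-SVP in the gas phase. Going from electronic energy to enthalpy at B3LYP-D3(BJ)/def2-SVP in the gas phase moves the barrier, counted from the reactant at its lowest located minimum, by 0.9 kcal/mol: the two values count as about the same. The passage to free energy brings a 9.8 kcal/mol barrier in free energy (harmonic, 1 atm) above the reactant at its lowest located minimum at ωB97M-V/def2-TZVP//B3LYP-D3(BJ)/def2-SVP in the gas phase. Going from electronic energy to free energy (harmonic, 1 atm) at B3LYP-D3(BJ)/def2-SVP in the gas phase raises the barrier, counted from the reactant at its lowest located minimum, by 1.2 kcal/mol. Treating the low modes separately brings a 9.2 kcal/mol barrier in free energy (low modes after Grimme, 1 atm) above the reactant at its lowest located minimum at ωB97M-V/def2-TZVP//B3LYP-D3(BJ)/def2-SVP in the gas phase. A standard state is the reference concentration or pressure at which every species is taken when a free energy is quoted. The second standard state of the calculation brings a 9.8 kcal/mol barrier in free energy (harmonic, 1 M) above the reactant at its lowest located minimum at ωB97M-V/def2-TZVP//B3LYP-D3(BJ)/def2-SVP in the gas phase, and its counterpart with the separate treatment of low modes is a 9.2 kcal/mol barrier in free energy (low modes after Grimme, 1 M) above the reactant at its lowest located minimum at ωB97M-V/def2-TZVP//B3LYP-D3(BJ)/def2-SVP in the gas phase.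

The count also needs a zero, and this reaction has one molecule at its start. The minimum that opens the path is a starting point of its own, and the computed climb from it is an 8.6 kcal/mol barrier in electronic energy above the minimum at the reactant end of the path at ωB97M-V/def2-TZVP//B3LYP-D3(BJ)/def2-SVP in the gas phase.

The step has a reaction energy that comes to -46.6 kcal/mol in electronic energy between the minima at the two ends of the path at B3LYP-D3(BJ)/def2-SVP in the gas phase. It also has a reaction energy that comes to -53.6 kcal/mol in electronic energy between the minima at the two ends of the path at ωB97M-V/def2-TZVP//B3LYP-D3(BJ)/def2-SVP in the gas phase.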